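`C=CC[N+:2](=[CH2:9])[O-:3].C[C:8](C(F)(F)F)=[CH2:5]`

The single change lies in the alkene: on C8, beside a methyl group, one reaction has a trifluoromethyl group, `[CH2:5]=[C:8](C)C(F)(F)F`, and the other a methoxy group, `[CH2:5]=[C:8](C)OC`. The partner in both reactions is the nitrone `C=CC[N+:2](=[CH2:9])[O-:3]`. Its C9 bonds to C8 of the alkene and its O3 bonds to the methylene end, C5. These two new bonds are C9-C8 and O3-C5, while C9-N2 and C8-C5 drop to single bonds. The varied group stands directly on C8, an atom that gains a bond in this step, and one atom away from C5.

That placing leaves several questions open. How high is the barrier with each group? How long is each new bond at the transition state? How far has each bond come, and where does the step end?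

For the energies, what follows is electronic energy at ωB97M-V/def2-TZVP on geometries from B3LYP-D3(BJ)/def2-SVP in the gas phase wherever nothing else is named, with each barrier counted from the separated molecules. In the calculation, from the methoxy member to the trifluoromethyl member the barrier in electronic energy above the separated molecules at ωB97M-V/def2-TZVP//B3LYP-D3(BJ)/def2-SVP in the gas phase goes down by 9.9 kcal/mol, from 21.0 kcal/mol to 11.1 kcal/mol.

Now the two transition states, beginning with the bond that ends on the substituted carbon. In the optimised structures, C9-C8 at the transition state of the trifluoromethyl member, 2.21 Å, is longer than that bond at the transition state of the methoxy member, 2.11 Å. The other new bond joins O3 to the unsubstituted carbon, C5. At that end of the alkene, O3-C5 at the transition state of the trifluoromethyl member, 2.03 Å, is shorter than that bond at the transition state of the methoxy member, 2.14 Å.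

How far has each new bond come by its bond order? Here the bond orders are of Wiberg's kind, in the IAO basis, at B3LYP-D3(BJ)/def2-SVP. Across the pair, the two members are about the same in the share of its change in bond order that C9-C8 has made and the share of its change in bond order that O3-C5 has made, all at the transition state. Within one member the two new bonds can be set side by side: at the transition state of the trifluoromethyl member, O3-C5 and C9-C8 are about equally far along. As for the place of the saddle point on the path, the transition state is early in both members.

In the product, N2, C9, C8, C5 and O3 make up a five-membered ring, drawn as `C=CCN1C[C@@](C)(C(F)(F)F)CO1` for one group and `C=CCN1C[C@](C)(OC)CO1` for the other. For the overall step, the reaction energy in electronic energy between the separate, relaxed molecules of the two sides at ωB97M-V/def2-TZVP//B3LYP-D3(BJ)/def2-SVP in the gas phase for the methoxy member, -27.8 kcal/mol, is higher than that for the trifluoromethyl member, -35.1 kcal/mol.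

The geometry calculations carry barriers of their own: the barrier in electronic energy above the separated molecules at B3LYP-D3(BJ)/def2-SVP in the gas phase for the trifluoromethyl member, 5.5 kcal/mol, is lower than that for the methoxy member, 15.4 kcal/mol.

Does the O3-C5 distance at the transition state go along with the barrier in this pair?

In this pair the lower barrier in electronic energy above the separated molecules at ωB97M-V/def2-TZVP//B3LYP-D3(BJ)/def2-SVP in the gas phase goes with the shorter O3-C5 distance at the transition state.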